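`COC(=O)[N:8]=[N+:4]=[N-:9].COC(OC)[C:2](C)=[CH2:7]`

Two new bonds to make: N8-C7 and N9-C2. I read them off the step as drawn, `COC(=O)[N:8]=[N+:4]=[N-:9].COC(OC)[C:2](C)=[CH2:7]>>COC(=O)[N:8]1[N:4]=[N:9][C@@:2](C)(C(OC)OC)[CH2:7]1`. Nothing drawn breaks outright. N8-N4 drops to a single bond, and C7-C2 drops to a single bond. N8 carries the ester group. C2 carries a methyl group and the dimethoxymethyl group, and C7 is the methylene end. With N8 joined to C7 and N9 joined to C2, a ring of five atoms closes: N8, N4, N9, C2, C7. As drawn, from left to right, this step is a 1,3-dipolar cycloaddition of an azide to an alkene.

I take one set of structures. The saddle point and the minima on both sides are optimised at B3LYP-D3(BJ)/def2-SVP, and every other level is a single point on those structures. How high is the barrier there? What does each other level give for it? How does the reaction energy read at each?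

I begin with the level of the geometry. The setting, unless another is named: electronic energy, B3LYP-D3(BJ)/def2-SVP, the gas phase, with a barrier measured from the separated molecules. For the step itself the calculation finds a barrier that comes to 12.4 kcal/mol in electronic energy above the separated molecules at B3LYP-D3(BJ)/def2-SVP in the gas phase. The two sides are separated by a reaction energy that comes to -31.6 kcal/mol in electronic energy between the separate, relaxed molecules of the two sides at B3LYP-D3(BJ)/def2-SVP in the gas phase.

Now I take the dispersion term away and keep the basis set. That single point carries a barrier that comes to 19.7 kcal/mol in electronic energy above the separated molecules at B3LYP/def2-SVP//B3LYP-D3(BJ)/def2-SVP in the gas phase. Beside it stands a reaction energy that comes to -24.9 kcal/mol in electronic energy between the separate, relaxed molecules of the two sides at B3LYP/def2-SVP//B3LYP-D3(BJ)/def2-SVP in the gas phase. At B3LYP-D3(BJ)/def2-SVP, in electronic energy, the D3(BJ) dispersion term lowers the barrier, counted from the separated molecules, by 7.3 kcal/mol.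

Next I change the basis set. This single point brings a barrier that comes to 18.7 kcal/mol in electronic energy above the separated molecules at B3LYP/6-31G(d)//B3LYP-D3(BJ)/def2-SVP in the gas phase. The two sides now stand at a reaction energy that comes to -25.7 kcal/mol in electronic energy between the separate, relaxed molecules of the two sides at B3LYP/6-31G(d)//B3LYP-D3(BJ)/def2-SVP in the gas phase. Going from B3LYP-D3(BJ)/def2-SVP to B3LYP/6-31G(d)//B3LYP-D3(BJ)/def2-SVP, in electronic energy in the gas phase, raises the barrier, counted from the separated molecules, by 6.3 kcal/mol.

Two levels remain, and I take them one at a time. What does ωB97M-V/def2-TZVP give? I get a barrier that comes to 19.6 kcal/mol in electronic energy above the separated molecules at ωB97M-V/def2-TZVP//B3LYP-D3(BJ)/def2-SVP in the gas phase. With it comes a reaction energy that comes to -32.8 kcal/mol in electronic energy between the separate, relaxed molecules of the two sides at ωB97M-V/def2-TZVP//B3LYP-D3(BJ)/def2-SVP in the gas phase. Going from B3LYP-D3(BJ)/def2-SVP to ωB97M-V/def2-TZVP//B3LYP-D3(BJ)/def2-SVP, in electronic energy in the gas phase, raises the barrier, counted from the separated molecules, by 7.2 kcal/mol.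

And ωB97X-D/6-311+G(d,p)? The calculation arrives at a barrier that comes to 18.4 kcal/mol in electronic energy above the separated molecules at ωB97X-D/6-311+G(d,p)//B3LYP-D3(BJ)/def2-SVP in the gas phase. Its partner is a reaction energy that comes to -33.9 kcal/mol in electronic energy between the separate, relaxed molecules of the two sides at ωB97X-D/6-311+G(d,p)//B3LYP-D3(BJ)/def2-SVP in the gas phase. Going from B3LYP-D3(BJ)/def2-SVP to ωB97X-D/6-311+G(d,p)//B3LYP-D3(BJ)/def2-SVP, in electronic energy in the gas phase, raises the barrier, counted from the separated molecules, by 6.0 kcal/mol.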